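In `O=C1CC[N+:7](=[CH2:5])[N-:6]1.CNC(=O)[CH:1]=[CH2:9]>>CNC(=O)[C@H:1]1[CH2:5][N:7]2CCC(=O)[N:6]2[CH2:9]1`, the bonds C5-C1 and N6-C9 have to be made, while C5-N7 drops to a single bond and C1-C9 drops to a single bond; no bond breaks outright. As drawn, from left to right, this step is a 1,3-dipolar cycloaddition of an azomethine imine to an alkene. The molecule `[CH2:5]=[N+:7]1CCC(=O)[N-:6]1` carries its formal charges on two adjacent ring nitrogens: N7 is positive and N6 is negative. Its ring has five members: the two nitrogens, two methylene carbons and a carbonyl carbon, which is bonded to N6. Outside the ring, N7 holds the methylene carbon C5 by a double bond. The alkene `[CH2:9]=[CH:1]C(=O)NC` has C9 as its methylene end, while C1 bears one hydrogen and the methylcarbamoyl group. The product `CNC(=O)[C@H:1]1[CH2:5][N:7]2CCC(=O)[N:6]2[CH2:9]1` has two five-membered rings fused at the two nitrogens. Both nitrogens are formally neutral there, and N6 now bears C9. C1 is now a stereocentre, bonded to hydrogen, the methylcarbamoyl group, C5 and C9. Both barriers are electronic energies in the gas phase, counted from the separated molecules, on geometries from B3LYP-D3(BJ)/def2-SVP. The path computed for this step runs through the exo saddle point. From B3LYP-D3(BJ)/def2-SVP to ωB97M-V/def2-TZVP this step's barrier goes from 2.7 kcal/mol to 6.7 kcal/mol: by +4.0 kcal/mol. The median move among 339 steps of its class computed alike is +5.8 kcal/mol; between +4.4 kcal/mol and +7.4 kcal/mol fall eight of ten moves: this step lies under the lower end of that span. The barrier at ωB97M-V/def2-TZVP of a next step computed alike is estimated by its barrier at B3LYP-D3(BJ)/def2-SVP with the class's median added, give or take 1.6 kcal/mol: in the class itself that held for eight of ten or more of the steps. This step's own barriers, 2.7 kcal/mol at B3LYP-D3(BJ)/def2-SVP and 6.7 kcal/mol at ωB97M-V/def2-TZVP, differ by 4.0 kcal/mol; with the median added the sum reads 8.5 kcal/mol and misses by 1.8 kcal/mol: outside the allowance. This step is one of the 339 steps counted.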